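You asked which bonds form and break in this step, and the answer starts with the drawing: `[Pd+:1]<-1<-2(<-[P:4](C)(CC[P:6]1(C)C)C)([c:3]1cc(S(/N=C(/N3N=C(CC3)C)NCC)(=O)=O)ccc1)<-[CH2:2]=[CH:5]2C#N>>[Pd+:1]1<-2<-3(<-[P:4](CC[P:6]3(C)C)(C)C)<-[cH]3[c:3]2(cccc3S(/N=C(/N2CCC(=N2)C)NCC)(=O)=O)[CH2:2][C@@H:5]1C#N`. As drawn, C3-C2 forms, Pd1-C2 breaks, Pd1-C3 loosens, Pd1-C5 goes from a dative to a single bond and C5-C2 drops from a double to a single bond. The step is the shift of an aryl carbon from cationic palladium to a bound alkene. Now look at what sits on the metal. The ligands on Pd1 at the start include bis(dimethylphosphino)ethane, a chelate that holds Pd1 through P4 and P6, with methyl groups on both phosphorus atoms and a carbon bridge between them. Pd1 also carries the aryl ring, attached at C3, and the alkene, held side-on through C2 and C5. C5 bears a nitrile group, and C2 bears only hydrogens. The aryl ring carries a sulfonyl group, and its nitrogen leads to a guanidine-like carbon that bears an ethylamino group and a methyl-substituted pyrazoline ring. The neural network potential OrbMol v2 supplied both energies and geometries. The drawing leaves some questions open. Which atom stands across the metal from which? At the start C3 stands across Pd1 from P4, at the end C5 from P6, and no rearranged form was calculated. Does the alkene have to turn before the aryl carbon can reach it? At the start the alkene already lies in the plane of the other ligands, and the cost of turning it from an upright form is not counted. Where does the aryl ring finish? The ring that moved stays on Pd1 at the end, side-on through C3 and its neighbour. This is a single step of the cycle, from a complex treated as formed. Next, follow the shape through the three points, starting with the new bond. At the transition state C3-C2 comes to 2.08 Å; it is 2.64 Å in the reactant form and 1.52 Å in the product form. How does the metal's hold on the aryl carbon change? In the reactant form Pd1-C3 is 2.06 Å, at the saddle point 2.13 Å. And its hold on the alkene carbons? Pd1-C2 is 2.32 Å in the reactant form, 2.30 Å in the transition structure and 2.80 Å in the product form. Pd1-C5 is 2.14 Å in the transition state and 2.09 Å in the product form. What happens to the bond between the alkene carbons? C5-C2 is 1.43 Å at the saddle, against 1.36 Å in the reactant form and 1.54 Å in the product form. And what do the phosphorus atoms do? In the reactant form Pd1-P4 is 2.36 Å, at the saddle point 2.30 Å, in the product form 2.23 Å. At the saddle point Pd1-P6 reads 2.31 Å; it is 2.28 Å in the reactant form and 2.36 Å in the product form. That leaves the energies. OrbMol v2 approximates ωB97M-V/def2-TZVPD; a small network taught at this level on similar steps corrected the electronic energies. The complex is a singly charged cation, taken without a counterion. Gas-phase electronic energy is meant, measured from the first minimum. Between the two minima the path crosses a saddle point 6.6 kcal/mol above the start. The barrier comes from a single starting conformer. The end lies 26.1 kcal/mol below the start, and from there the step faces a return barrier of 32.7 kcal/mol.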